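`[CH:6]#[N+:2][O-:3].[CH2:5]=[O:8]>>[CH:6]1=[N:2][O:3][CH2:5][O:8]1`

`[CH:6]#[N+:2][O-:3].FC(F)(F)[CH:5]=[O:8]>>FC(F)(F)[C@@H:5]1[O:3][N:2]=[CH:6][O:8]1`

One class holds both reactions shown: taken from left to right as drawn, either one is a 1,3-dipolar cycloaddition of a nitrile oxide to a carbonyl group.

Same in both the hydrogen member and the trifluoromethyl member: the left-hand side is two separate molecules, the nitrile oxide with its chain C6, N2, O3 and a carbonyl partner with C5 double-bonded to O8. The right-hand side is one molecule, a ring of five atoms running C6, N2, O3, C5, O8. Two bonds are new on the right: C6-O8 forms, and O3-C5 forms. No bond is gone outright, but C6-N2 drops to a double bond and O8-C5 drops to a single bond. The formal charges on N2 and O3 are absent from the right-hand side. The one changed group sits on C5: a hydrogen in the hydrogen member, a trifluoromethyl group in the trifluoromethyl member. On the left, C5 is the carbonyl carbon; on the right, it is the ring carbon between O3 and O8. Either way the group stands directly on an atom whose bonds change.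

Two reaction energies within 1.0 kcal/mol of each other are too close to call; otherwise the more negative one is named as the lower; a reaction energy is, for both members, the difference between the separate, relaxed molecules of the two sides, left-hand side subtracted from right-hand side; only the medium changes; the reaction energies stay electronic and at B3LYP-D3(BJ)/def2-SVP; structures are not part of the comparison: reactants and products are the gas-phase ones in both media.

The reaction energies in the gas phase are -35.0 kcal/mol (the hydrogen member) and -36.8 kcal/mol (the trifluoromethyl member): a difference of 1.8 kcal/mol, and the trifluoromethyl member lies lower.

For the reaction energy in a conductor-like polarizable continuum model of acetonitrile the calculation returns -33.5 kcal/mol for the hydrogen member and -35.1 kcal/mol for the trifluoromethyl member, so that the trifluoromethyl member lies 1.6 kcal/mol lower.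

The difference, the trifluoromethyl member's reaction energy less the hydrogen member's, is itself a reaction energy: that of a formal exchange, the trifluoromethyl member's reaction run forwards and the hydrogen member's run backwards.

The shifts from the gas phase to the conductor-like model of acetonitrile are +1.5 kcal/mol (the hydrogen member) and +1.7 kcal/mol (the trifluoromethyl member); the difference reads -1.8 kcal/mol in the gas phase and -1.6 kcal/mol in the conductor-like model of acetonitrile and so changes by 0.2 kcal/mol.

In this class, where 42 pairs of 42 reactions are counted, one reaction energy shifts by 2.7 kcal/mol and a pair's difference by 0.4 kcal/mol (median sizes); in eight pairs out of ten the difference changes by 0.7 kcal/mol at most; ranking is possible in the gas phase for 40 pairs: in the conductor-like model of acetonitrile the ranking comes out the same in 37, opposite in none, too close to call in 3; this pair is one of the pairs counted for the class.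

Given a further pair from this class, the difference in the gas phase serves as the estimate in the conductor-like model of acetonitrile, to within 0.7 kcal/mol eight times out of ten; in 37 of the 40 ranked pairs the lower member stays the same; a difference changes by 0.4 kcal/mol in the median, a reaction energy on its own shifts by 2.7 kcal/mol: at least twice as much; the accuracy of the continuum model is not what these counts test.

This pair's own difference changes by 0.2 kcal/mol between the two settings, within the rule's 0.7 kcal/mol; and the trifluoromethyl member keeps the lower reaction energy from the gas phase to the conductor-like model of acetonitrile.

How often such an estimate holds was counted on some computed cases of the class; for further cases it may hold less often.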